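Let us start at the reactant end of the path, with the two partners and every bond still as drawn on the left. Here is the reaction you are going to follow: `CC(=O)[N-:7]/[N+:5](C)=[N:6]/C(F)F.CC(=O)[C:8]#[CH:4]>>CC(=O)[N:7]1[N:5](C)[N:6](C(F)F)[CH:4]=[C:8]1C(C)=O`. Take the left-hand molecule, `CC(=O)[N-:7]/[N+:5](C)=[N:6]/C(F)F`, atom by atom. It holds a chain of three nitrogens, N7, N5 and N6. N7 carries an acetyl group and the formal negative charge. N5, in the middle, carries a methyl group and the formal positive charge, and it is joined to N6 by a double bond. N6 carries the difluoromethyl group. The other molecule, `[CH:4]#[C:8]C(C)=O`, is a terminal alkyne: C4 bears the hydrogen, and C8 bears an acetyl group.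

As drawn, from left to right, this step is a 1,3-dipolar cycloaddition of an azimine to an alkyne.

Now read the right-hand side, as you would at the board. N6 is bonded to C4 and N7 to C8, so two new bonds form, N6-C4 and N7-C8, and a ring of five atoms closes: N7, N5, N6, C4 and C8. N6-N5 drops to a single bond. C4-C8, drawn triple in the alkyne, is drawn double in the ring. N7-N5 is drawn single on both sides. The drawn product carries formal charges on neither N7 nor N5.

You have the structures, so let us settle two conventions. The charges are IAO charges and the bond orders are of Wiberg's kind, in the IAO basis. Barriers are counted from the complex of the two partners; unless something else is named they are given in electronic energy, in the gas phase, at B3LYP-D3(BJ)/def2-SVP.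

The path has a single stage. Keep your eye on N6-C4 and N7-C8 as we walk along it. 25% into the stretch of the path in which the bonds change, the electronic energy at B3LYP-D3(BJ)/def2-SVP in the gas phase stands at 13.2 kcal/mol above the complex of the two partners; N6-C4 is 2.26 Å long (bond order 0.19), N7-C8 is 2.46 Å long (0.12).

Where does the transition state lie? The transition state comes at 41% of the stretch of the path in which the bonds change. What do N6-C4 and N7-C8 look like there? 41% into the stretch of the path in which the bonds change, the electronic energy at B3LYP-D3(BJ)/def2-SVP in the gas phase stands at 15.6 kcal/mol above the complex of the two partners; N6-C4 is 2.07 Å long (bond order 0.36), N7-C8 is 2.27 Å long (0.26). Judged by how far the bond changes have come, the transition state is early.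

How high is that saddle point? The climb comes out as a 15.6 kcal/mol barrier in electronic energy above the complex of the two partners at B3LYP-D3(BJ)/def2-SVP in the gas phase. Beside it stands an 18.4 kcal/mol barrier in electronic energy above the complex of the two partners at ωB97M-V/def2-TZVP//B3LYP-D3(BJ)/def2-SVP in the gas phase.

Now go on past the saddle point and look once more at N6-C4 and N7-C8. 97% into the stretch of the path in which the bonds change, the electronic energy at B3LYP-D3(BJ)/def2-SVP in the gas phase stands at 30.4 kcal/mol below the complex of the two partners; N6-C4 is 1.47 Å long (bond order 1.03), N7-C8 is 1.55 Å long (0.91). The point at 97% of that stretch is not the path's end: its energy stands 25.6 kcal/mol above the minimum at the product end of the path. The calculation gives a reaction energy in electronic energy between the minima at the two ends of the path at B3LYP-D3(BJ)/def2-SVP in the gas phase that comes to -56.0 kcal/mol.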